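The forecaster pictured a four-centre alkyl transfer on seeing the two reactants, `C[C:4](C)=[CH:5]N` and `C[CH2:8][CH:2]=O`, and the single product `C[C:4](C)([C@H:5](N)[CH:2]=O)[CH2:8]C`. As drawn, the aldehyde carbon C2 carries the ethyl group through C8, and the alkene carbon C5 carries the amino group, while C4 carries two methyl groups. Between reactants and product, C8-C4 forms, C2-C5 forms and C8-C2 breaks, and C4-C5 drops to a single bond. The four reacting carbons make up a ring of four atoms at the transition state.

The forecaster reasoned that a saturated carbon shared between a breaking and a forming bond should be costly to move. It reasoned that this carbon has no lone pair and no pi system with which it could bridge, and that its bonds would be strong. The forecaster thought that the carbonyl carbon would have to pyramidalise toward C5 while it was still partly bound to C8. In the forecaster's mistaken view the amino group would make C5 nucleophilic and would support positive character at C4 (in this enamine it makes C4 nucleophilic and supports positive character at C5), but this supposed help was expected to count for little. A barrier of large size was therefore expected.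

For the geometry, the forecaster argued that the bond from the carbonyl carbon to C5 should be the more developed of the two new bonds at the saddle point. The forecaster assumed that the two methyl groups on C4 would keep the incoming ethyl group at a distance, so that the bond from C8 to C4 should be the longer of the two. The forecaster concluded that one developed bond and one incomplete bond should place the transition state in the middle between the two sides.

The energies are electronic energies at B3LYP-D3/TZVP in the gas phase, each side as the set optimised it, each molecule on its own: the energies and the saddle point come from the RGD1 data set, which assigned the saddle point to this reaction with a trained classifier and reports no path followed from it at a DFT level. Ours are the bond orders (Wiberg, IAO basis) and the IAO charges, at B3LYP-D3(BJ)/def2-SVP on the set's geometries.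

The geometry of the four-membered ring comes up before any energy. In the optimised saddle point the ethyl carbon and the quaternary centre to be are found as C8-C4 measuring 2.41 Å at the transition state. On this distance, the forecast of 2.30 Å for C8-C4 was 0.11 Å too short, which counts as a hit. The other new bond appears as C2-C5 measuring 1.61 Å. The forecast of 2.10 Å for C2-C5 was 0.49 Å too long. The bond that breaks completes the ring, with C8-C2 measuring 2.00 Å.

The bond orders describe the same picture in another measure. The computed values are C8-C4 with a bond order of 0.26, C2-C5 with a bond order of 0.79 and C8-C2 with a bond order of 0.52. The former double bond of the alkene shows up as C4-C5 with a bond order of 1.06. Expressed as shares of each bond's change between reactants and product, C8-C4 has made 27% of its change in bond order, and C2-C5 has made 81% of its change in bond order. For the breaking bond, C8-C2 has made 48% of its change in bond order. Over the whole ring, the three forming and breaking bonds have made 52% of their change in bond order on average. As to where the saddle point stands between the two sides: the blind forecast that the transition state would be central holds: the transition state is central.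

The energies remain. The balance between the two sides is a reaction energy of -13.2 kcal/mol. The way back from the aminoaldehyde meets a reverse barrier of 76.1 kcal/mol above the product. In the forward direction the calculation finds a barrier above the separate reactants that comes to 62.9 kcal/mol. For this height, the blind forecast of 50.0 kcal/mol for the barrier was 12.9 kcal/mol too low.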